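In `CC(=O)/[CH:5]=[N+:7](/C)[O-:2].CNC(=O)[CH:4]=[CH2:9]>>CNC(=O)[C@H:4]1[O:2][N:7](C)[C@H:5](C(C)=O)[CH2:9]1`, the groups on and next to the reacting atoms can be read off directly. On the left, C5 carries one hydrogen and an acetyl group, whose carbonyl carbon is joined straight to C5. C5 is double-bonded to N7, which bears a methyl group and a formal positive charge, and N7 is joined to O2, which bears a formal negative charge. In the other molecule, C4 and C9 make up the carbon-carbon double bond: C9 is a methylene end with two hydrogens, and C4 carries one hydrogen and the methylcarbamoyl group, attached through its carbonyl carbon.

As drawn, from left to right, this step is a 1,3-dipolar cycloaddition of a nitrone to an alkene.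

Reading across the arrow, C5 ends up joined to C9 and O2 to C4. Two bonds form, C5-C9 and O2-C4. C5-N7 drops to a single bond, and C9-C4 drops to a single bond. The product as drawn holds a ring of five atoms, in which O2 is joined to N7 and to C4, and C9 stands between C4 and C5. The acetyl group stays on C5, the methylcarbamoyl group on C4 and the methyl group on N7, and the product carries no formal charges. The ring of five atoms at the transition state is endo, with the methylcarbamoyl group as the reference group on the alkene.

What the drawing leaves open is energy and position along the path, and those take a calculation. The path has a single stage. For what comes next, unless something else is named, an energy here is an electronic energy at B3LYP-D3(BJ)/def2-SVP in the gas phase and a barrier is counted from the complex of the two partners. Likewise, charges are IAO charges and bond orders are Wiberg bond orders in the IAO basis.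

The atoms to watch are C5 and C9 in one pair and O2 and C4 in the other. The point at 3% of the stretch of the path in which the bonds change has an electronic energy at B3LYP-D3(BJ)/def2-SVP in the gas phase of 4.4 kcal/mol above the complex of the two partners, with 2.72 Å for C5-C9 (bond order 0.06), 2.60 Å for O2-C4 (0.05).

Where does the transition state lie? The transition state lies at 52% of the stretch of the path in which the bonds change.

What lengths and bond orders do C5-C9 and O2-C4 have there? The point at 52% of the stretch of the path in which the bonds change has an electronic energy at B3LYP-D3(BJ)/def2-SVP in the gas phase of 15.8 kcal/mol above the complex of the two partners, with 2.04 Å for C5-C9 (bond order 0.47), 2.13 Å for O2-C4 (0.34).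

How high is the barrier? The calculation gives a barrier of 15.8 kcal/mol in electronic energy above the complex of the two partners at B3LYP-D3(BJ)/def2-SVP in the gas phase. Beside it stands a barrier of 17.9 kcal/mol in electronic energy above the complex of the two partners at ωB97M-V/def2-TZVP//B3LYP-D3(BJ)/def2-SVP in the gas phase.

How far have the two forming bonds come at the transition state? Early or late is judged here by the bond orders: on average the two forming bonds have come 42% of their way at the transition state (early under 40%, late over 60%), which makes it central; the place on the way, in per cent of the stretch, is a second measure.

The same two bonds, C5-C9 and O2-C4, are the ones to read once more toward the close of the stretch. The point at 98% of the stretch of the path in which the bonds change has an electronic energy at B3LYP-D3(BJ)/def2-SVP in the gas phase of 8.7 kcal/mol below the complex of the two partners, with 1.58 Å for C5-C9 (bond order 0.94), 1.57 Å for O2-C4 (0.85). From the point at 98% of that stretch the energy has 9.1 kcal/mol yet to fall to the minimum at the product end of the path. The step has a -17.8 kcal/mol reaction energy in electronic energy between the minima at the two ends of the path at B3LYP-D3(BJ)/def2-SVP in the gas phase.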